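`Br[C:7]#[N+:4][O-:9].CC[C:5](C)=[CH2:3]>>CC[C@@:5]1(C)[C:7](Br)=[N:4][O:9][CH2:3]1`

`Cl[C:7]#[N+:4][O-:9].CC[C:5](C)=[CH2:3]>>CC[C@:5]1(C)[C:7](Cl)=[N:4][O:9][CH2:3]1`

The two reactions drawn here belong to one class: read from left to right, each is a 1,3-dipolar cycloaddition of a nitrile oxide to an alkene.

The bromo member and the chloro member share one alkene and the same reacting atoms. The alkene has a methylene end, C3, double-bonded to C5, and C5 bears a methyl group and an ethyl group. In the nitrile oxide of each member, C7 is triply bonded to N4, which carries a positive formal charge, and N4 is bonded to O9, which carries a negative formal charge. Two bonds form, C7-C5 and O9-C3. No bond breaks. C5-C3 drops to a single bond, and C7-N4 drops to a double bond. One group differs: the bromo member has bromine on C7, and the chloro member has chlorine there. This halogen stands directly on a reacting atom, the one that gains the new bond to C5. Each product is a five-membered ring running C3, O9, N4, C7, C5, with the methyl and ethyl groups on C5.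

Each structure is optimised at B3LYP-D3(BJ)/def2-SVP, and the harmonic frequencies are computed on it at the same level; either member's barrier starts from the separated molecules; two barriers that lie 1.0 kcal/mol or less apart count as too close to call; the numbers compared are barriers at B3LYP-D3(BJ)/def2-SVP in the gas phase; to get the zero-point-corrected energy, the harmonic vibrations' zero-point energy is added to the electronic energy.

In electronic energy the barrier is 7.7 kcal/mol for the bromo member and 6.2 kcal/mol for the chloro member; between the two lies a gap of 1.5 kcal/mol, the chloro member being the lower.

In the zero-point-corrected energy, the bromo member has a barrier of 8.4 kcal/mol and the chloro member one of 7.1 kcal/mol, a gap of 1.3 kcal/mol with the chloro member as the lower.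

The change from electronic energy to the zero-point-corrected energy moves the bromo member's barrier by +0.7 kcal/mol and the chloro member's by +0.9 kcal/mol; the gap between the two, counted as the chloro member's barrier less the bromo member's, changes from -1.5 kcal/mol to -1.3 kcal/mol, by 0.2 kcal/mol.

Over 781 counted pairs, made of 884 reactions of this class, a barrier's move has a median size of 0.8 kcal/mol, a gap's move one of 0.2 kcal/mol, and eight of ten gaps move by no more than 0.4 kcal/mol; of the 445 pairs whose gap is called in electronic energy, the order in the zero-point-corrected energy is the same in 422, the reverse in none and too close to call in 23; this pair is among those counted.

For a further pair of this class, the gap in electronic energy carries over to the zero-point-corrected energy as it is, within 0.4 kcal/mol in eight cases of ten; against a gap's 0.2 kcal/mol, a barrier's own median move is 0.8 kcal/mol: twice as much or more; these numbers leave aside how near the harmonic treatment comes to the truth.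

With 0.2 kcal/mol, the move of this pair's gap lies within the allowance of 0.4 kcal/mol; the pair's order holds: the chloro member has the lower barrier in electronic energy and in the zero-point-corrected energy.

How often such an estimate holds was counted on some computed cases of the class; for further cases it may hold less often.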